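Which bonds have to be made and broken between the labelled atoms of this reaction? Here it is as drawn: `Fc1ccccc1[C:2]([CH:3]=[CH2:1])=[N+:5]=[N-:7]>>Fc1ccccc1[C:2]1=[CH:3][CH2:1][N:7]=[N:5]1`. The step drawn here, read from left to right, is a 1,5-electrocyclisation of a vinyldiazo compound to a 3H-pyrazole. What is made? C1-N7 forms, joining the outer carbon of the vinyl group to the outer nitrogen of the diazo group. And what is broken? No bond breaks in the drawing: C1-C3 and C2-N5 each drop to a single bond, and C3-C2 rises to a double bond. Now look at the reactant, an open chain. C2 carries the diazo group, in which N5 bears the formal positive charge and N7 the formal negative charge. What sits at the other reacting atoms? C3 carries one hydrogen, and C1 carries two. C2 also bears a phenyl ring with a fluorine on the ring carbon next to the one bonded to C2. The product has a five-membered ring made of C2, C3, C1, N7 and N5, and you will find no formal charges on it. The structures are the gas-phase ones throughout, and a solvent model is laid on them in single-point calculations; every barrier is taken from the reactant at its lowest located minimum; the level is B3LYP-D3(BJ)/def2-SVP throughout, and the kind of energy is electronic. For this step a barrier of 22.6 kcal/mol in a conductor-like polarizable continuum model of acetonitrile stands beside one of 22.2 kcal/mol in the SMD (solvation model based on density) continuum model of acetonitrile, a shift of -0.4 kcal/mol with the change of model. With 97 steps of this class counted, the shift of the barrier has -0.6 kcal/mol as its median and -0.7 kcal/mol to -0.3 kcal/mol as the span of eight in ten; this step belongs to those counted and lies within that span. As for a further step of this class, the estimate of the barrier in the SMD model of acetonitrile is the value in the conductor-like model of acetonitrile less 0.6 kcal/mol; the margin on that is 0.3 kcal/mol, the farthest that the span runs from its median; the margin is on the shift alone, not on how true either model is. Worked through for this step, 22.6 kcal/mol less 0.6 kcal/mol equals 22.0 kcal/mol; in the SMD model of acetonitrile the calculation finds 22.2 kcal/mol, so that 0.2 kcal/mol lies between the two, inside the margin; without the 0.6 kcal/mol of the rule the gap is 0.4 kcal/mol.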